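Here is what we have on the board: `C[C@@H:3]1[C:1](=[O:8])[CH2:6][CH:4]=[C:2]1c1cccc([N+](=O)[O-])c1>>C/[CH:3]=[C:2](\c1cccc([N+](=O)[O-])c1)[CH:4]=[CH2:6].[C-:1]#[O+:8]`. On the left stands a cyclic ketone with a five-membered ring, and on the right an open chain and carbon monoxide. Let us walk round the ring from the carbonyl group. C1 carries O8 and has two neighbours in the ring, C3 and C6. C3 bears a methyl group and one hydrogen, and C6 is a methylene. C3 is also joined to C2, and C2 bears a phenyl ring with a nitro group in the meta position. C2 is joined by the ring's double bond to C4, and C4 is joined to C6. Two bonds break, C3-C1 and C6-C1, and both of them are at C1. In the chain on the right, C3-C2 rises to a double bond, C4-C6 rises to a double bond, and C2-C4 drops to a single bond; in the carbon monoxide, C1-O8 rises to a triple bond.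

The step drawn here, read from left to right, is a cheletropic loss of carbon monoxide from a cyclic ketone to a diene.

Let us follow the path from the reactant end and ask our questions as we go. For the bonds we keep one convention: the bond orders are of Wiberg's kind, in the IAO basis and the charges are IAO charges. For the energies we keep another: the level is B3LYP-D3(BJ)/def2-SVP in the gas phase and the energies are given in electronic energy, unless something else is named; a barrier is counted from the minimum at the reactant end of the path.

We begin by keeping our eyes on C1 and its two ring neighbours, C3 and C6, and we find that at 3% of the stretch of the path in which the bonds change the electronic energy at B3LYP-D3(BJ)/def2-SVP in the gas phase is 20.7 kcal/mol above the minimum at the reactant end of the path, with C3-C1 at 1.62 Å (bond order 0.88), C6-C1 at 1.59 Å (0.91).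

Where does the transition state lie? The transition state comes at 52% of the stretch of the path in which the bonds change. Judged by how far the bond changes have come, the transition state is central.

How high is the climb to that point? The calculation gives a barrier of 53.4 kcal/mol in electronic energy above the minimum at the reactant end of the path at B3LYP-D3(BJ)/def2-SVP in the gas phase. Beside it stands a barrier of 55.3 kcal/mol in electronic energy above the minimum at the reactant end of the path at ωB97M-V/def2-TZVP//B3LYP-D3(BJ)/def2-SVP in the gas phase.

Now back to the two bonds at C1. Which of C3-C1 and C6-C1 has come further at the transition state? At the transition state, C6-C1 and C3-C1 are about equally far along.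

And over the whole path, do these two bonds change together or one after the other? Along the path C6-C1 and C3-C1 change together.

At what point of the stretch does each of them reach the middle of its change? C3-C1 reaches half of its change at 47% of the stretch of the path in which the bonds change, and C6-C1 reaches half of its change at 46% of that stretch.

The path has a single stage.

Now we look again at C3 and C6, each seen from C1: at 98% of the stretch of the path in which the bonds change the electronic energy at B3LYP-D3(BJ)/def2-SVP in the gas phase is 38.4 kcal/mol above the minimum at the reactant end of the path, with C3-C1 at 2.59 Å (bond order 0.06), C6-C1 at 2.71 Å (0.05).

The point at 98% of that stretch is not the path's end: its energy stands 9.2 kcal/mol above the minimum at the product end of the path. The calculation gives a reaction energy of 29.2 kcal/mol in electronic energy between the minima at the two ends of the path at B3LYP-D3(BJ)/def2-SVP in the gas phase.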